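What sits on the atoms that react? In the diene `Br[c:4]1[cH:8][cH:7]o[cH:5]1` a ring oxygen joins C7 and C5, and C4, next to C5, carries the bromine. In the dienophile `[CH2:9]=[C:6](C)[N+](=O)[O-]` C6 carries a methyl group and the nitro group, while C9 is a plain methylene end. C7-C6 forms and C5-C9 forms, so the reacting atoms close a ring of six at the endo transition state. The product is `C[C@@:6]1([N+](=O)[O-])[CH2:9][C@H:5]2O[C@@H:7]1[CH:8]=[C:4]2Br`, with the oxygen as a bridge of one atom. C8-C4 rises to a double bond, and C6-C9, C7-C8 and C4-C5 drop to single bonds.

How high should the climb be, judged from the drawings alone? The forecaster reasoned that the nitro group would make the alkene a willing partner for the furan. It thought that giving up the furan's cyclic stabilisation would cost energy on the way up. The bromine was expected to slow the reaction slightly, and the methyl group on C6 was expected to add something to the climb. For the reaction energy the forecaster argued that turning two pi bonds into two sigma bonds should pay. It reasoned that the loss of the furan's stabilisation and the bicyclic frame would take back much of that gain.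

Before any energy can be quoted, its terms have to be known: the level is ωB97M-V/def2-TZVP//B3LYP-D3(BJ)/def2-SVP in the gas phase and the energies are given in electronic energy, unless something else is named; a barrier is counted from the separated molecules. On these terms the saddle point stands as a 16.6 kcal/mol barrier in electronic energy above the separated molecules at ωB97M-V/def2-TZVP//B3LYP-D3(BJ)/def2-SVP in the gas phase. As to the climb, the blind forecast of 18.0 kcal/mol for the barrier in electronic energy above the separated molecules at ωB97M-V/def2-TZVP//B3LYP-D3(BJ)/def2-SVP in the gas phase lies 1.4 kcal/mol over the calculated value and counts as a hit. What of the product side? The calculation finds a reaction energy in electronic energy between the separate, relaxed molecules of the two sides at ωB97M-V/def2-TZVP//B3LYP-D3(BJ)/def2-SVP in the gas phase that comes to -18.7 kcal/mol. The blind forecast of -8.0 kcal/mol for the reaction energy in electronic energy between the separate, relaxed molecules of the two sides at ωB97M-V/def2-TZVP//B3LYP-D3(BJ)/def2-SVP in the gas phase lies 10.7 kcal/mol over the calculated value.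

From where is the count taken? The two partners can meet in a complex, and that zero yields a 22.2 kcal/mol barrier in electronic energy above the complex of the two partners at ωB97M-V/def2-TZVP//B3LYP-D3(BJ)/def2-SVP in the gas phase. At the level of the geometry itself, counted from the complex of the two partners the barrier in electronic energy at B3LYP-D3(BJ)/def2-SVP in the gas phase is 7.7 kcal/mol higher than counted from the separated molecules. One caution: in a basis of this size each partner borrows the other's basis functions once the two are close, which lowers the complex and the transition state by a few kcal/mol against the separated molecules (basis-set superposition).

What do other levels make of the same geometries? Side by side, with the saddle point and the minima on both sides kept as optimised at B3LYP-D3(BJ)/def2-SVP, the barrier in electronic energy above the separated molecules in the gas phase comes to 11.2 kcal/mol at B3LYP-D3(BJ)/def2-SVP, 20.3 kcal/mol at B3LYP/6-31G(d), 12.3 kcal/mol at M06-2X/6-31G(d), 11.4 kcal/mol at PBE0-D3(BJ)/def2-TZVP and 16.6 kcal/mol at ωB97M-V/def2-TZVP. One shift deserves a separate look: set against B3LYP-D3(BJ)/def2-SVP, B3LYP/6-31G(d)//B3LYP-D3(BJ)/def2-SVP raises the barrier, counted from the separated molecules, by 9.1 kcal/mol, both in electronic energy in the gas phase. For a second functional, set against B3LYP-D3(BJ)/def2-SVP, PBE0-D3(BJ)/def2-TZVP//B3LYP-D3(BJ)/def2-SVP moves the barrier, counted from the separated molecules, by 0.2 kcal/mol, which counts as about the same, both in electronic energy in the gas phase.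

What does a surrounding medium do to the number? In the computed continuum treatment, going from the gas phase to the SMD (solvation model based on density) continuum model of acetonitrile at B3LYP-D3(BJ)/def2-SVP, in electronic energy, lowers the barrier, counted from the separated molecules, by 1.7 kcal/mol. For the other medium, going from the gas phase to the SMD (solvation model based on density) continuum model of toluene at B3LYP-D3(BJ)/def2-SVP, in electronic energy, moves the barrier, counted from the separated molecules, by 0.5 kcal/mol, which counts as about the same.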